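`CC[C:2]#[N+:3][CH2-:9].Cl[C:8]#[CH:1]>>CC[C:2]1=[N:3][CH2:9][CH:1]=[C:8]1Cl`

`CC(C)(C)[C:2]#[N+:3][CH2-:9].Cl[C:8]#[CH:1]>>CC(C)(C)[C:2]1=[N:3][CH2:9][CH:1]=[C:8]1Cl`

The pair shown is made of two reactions of a single class: each time, from left to right as drawn, a 1,3-dipolar cycloaddition of a nitrile ylide to an alkyne.

Same in the ethyl member and the tert-butyl member: the alkyne, with chlorine on C8 and hydrogen on C1, and the atoms C2, N3 and C9 of the nitrile ylide. The left-hand side of each reaction holds two molecules, the alkyne and a nitrile ylide with a formal plus charge on N3 and a formal minus charge on the methylene end, C9. The right-hand side of each holds one neutral molecule, a five-membered ring of C2, N3, C9, C1 and C8. Two bonds form, the same two in both members: C2-C8 is a new bond, and C9-C1 is a new bond. No bond breaks as drawn. C8-C1 is triple on the left and double in the ring, and the carbon-nitrogen triple bond of the ylide is a double bond in the ring. The formal charges are gone. The one group that changes between the reactions is the substituent on C2: ethyl in the ethyl member, tert-butyl in the tert-butyl member. On both sides it sits directly on C2, an atom whose bonds change.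

What is compared throughout is the reaction energy at B3LYP-D3(BJ)/def2-SVP in the gas phase; lower means further towards the negative; at 1.0 kcal/mol or less apart, two reaction energies are too close to call; neither kind of energy has structures of its own: structures and harmonic frequencies are those of B3LYP-D3(BJ)/def2-SVP; one definition serves both members: right-hand side less left-hand side, taken between the separate, relaxed molecules of the two sides; free energy is meant at 298.15 K, with each molecule as an ideal gas at 1 atm; both reactions join two molecules into one; the entropy lost with the free motion of two molecules enters only the free energy, with a plus sign.

The ethyl member's reaction energy in electronic energy amounts to -101.3 kcal/mol, the tert-butyl member's to -100.4 kcal/mol; the two differ by 0.9 kcal/mol: too close to call.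

Taken in free energy, the reaction energy is -83.8 kcal/mol in the ethyl member's case and -81.7 kcal/mol in the tert-butyl member's: a difference of 2.1 kcal/mol, and the ethyl member lies lower.

The tert-butyl member's reaction energy less the ethyl member's equals the energy of an exchange on paper, in which the tert-butyl member's reaction runs forwards and the ethyl member's backwards.

The ethyl member's reaction energy shifts by +17.5 kcal/mol between electronic energy and free energy; the tert-butyl member's shifts by +18.7 kcal/mol; the difference was +0.9 kcal/mol and becomes +2.1 kcal/mol: a change of 1.2 kcal/mol.

The count for this class covers 330 pairs built from 305 reactions: a reaction energy shifts by 19.2 kcal/mol in the median, a difference by 0.4 kcal/mol (sizes only); eight in ten differences change by 0.8 kcal/mol at most; a lower member is named in electronic energy in 193 pairs; in free energy that member stays lower in 169, gives way in none, and the call is too close in 24; this pair was itself counted for the class.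

If a pair is a new one of this class, estimate the difference in free energy by the one in electronic energy; eight times out of ten the two lie within 0.8 kcal/mol; of the 193 ranked pairs the ranking survives in 169; for a single reaction energy the median shift is 19.2 kcal/mol: at least twice a difference's 0.4 kcal/mol; agreement between the two settings is counted; the accuracy of the harmonic treatment is a separate matter.

The rule, applied to this pair, misses by 1.2 kcal/mol, outside the 0.8 kcal/mol allowed; no ranking can be given in electronic energy; in free energy the ethyl member is the lower.

How often such an estimate holds was counted on some computed cases of the class; for further cases it may hold less often.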